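The bonds to be made and broken can be read from the drawn reaction: `[CH:6]#[N+:3][NH-:4].CC(C)(CC#N)[CH:1]=[O:2]>>CC(C)(CC#N)[C@H:1]1[NH:4][N:3]=[CH:6][O:2]1`. Two bonds form, C6-O2 and N4-C1, and none breaks as drawn. O2-C1 drops to a single bond, and C6-N3, triple on the left, stands double in the product. N3-N4 is drawn single on both sides, and only the calculation can say what happens to it. As drawn, from left to right, this step is a 1,3-dipolar cycloaddition of a nitrile imine to a carbonyl group.

Partner A is `[CH:6]#[N+:3][NH-:4]`, which bears N3, N4 and C6, and partner B is `CC(C)([CH:1]=[O:2])CC#N`, which bears C1 and O2. In partner A, N3 carries the formal plus charge and N4 the formal minus charge, and both C6 and N4 bear one hydrogen. In partner B, C1 bears one hydrogen and a quaternary carbon, which holds two methyl groups and a methylene carrying the cyano group. The product is a ring of five atoms, C1, N4, N3, C6 and O2, with no formal charge left.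

What has to be known? First, how the new bonds look at the transition state. The optimised saddle point has C6-O2 at 2.11 Å and N4-C1 at 2.14 Å at the transition state. For comparison, the product has C6-O2 at 1.36 Å at the product end of the path and N4-C1 at 1.47 Å.

Lengths alone leave the progress of each bond open. For that question, by bond order is meant the Wiberg bond order in the IAO basis, by charge the IAO charge, at B3LYP-D3(BJ)/def2-SVP. The two new bonds show a C6-O2 bond order of 0.25 at the transition state and an N4-C1 bond order of 0.34. The three old bonds show a C6-N3 bond order of 2.23, an O2-C1 bond order of 1.59 and an N3-N4 bond order of 1.36. The two forming bonds have made 28% of their change in bond order on average. Where does that place the saddle point, and is there any intermediate on the way? The transition state is early, and the path has a single stage.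

Which partner gives electrons on the way there? Partner A has given up 0.16 e of charge at the transition state, and partner B has taken up 0.16 e of charge at the transition state. The frontier orbitals bear on the same question: the gap from the HOMO of partner A to the LUMO of partner B at B3LYP-D3(BJ)/def2-SVP, 5.3 eV, is smaller than the gap from the HOMO of partner B to the LUMO of partner A at B3LYP-D3(BJ)/def2-SVP, 6.6 eV.

Now the energies. The setting, unless another is named: electronic energy, ωB97M-V/def2-TZVP//B3LYP-D3(BJ)/def2-SVP, the gas phase, with a barrier measured from the separated molecules. How high is the climb, and how much does the answer depend on the method? The barrier in electronic energy above the separated molecules in the gas phase, always with the saddle point and the minima on both sides as optimised at B3LYP-D3(BJ)/def2-SVP, comes to 3.3 kcal/mol at B3LYP-D3(BJ)/def2-SVP, 2.8 kcal/mol at B3LYP-D3(BJ)/6-31G(d), 3.2 kcal/mol at M06-2X/6-31G(d), 8.2 kcal/mol at ωB97X-D/def2-TZVP and 5.1 kcal/mol at ωB97M-V/def2-TZVP.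

What does it cost to bend each partner into shape, and what pays for it? The 17.2 kcal/mol of electronic energy to distort partner A, the 8.5 kcal/mol of electronic energy to distort partner B and the electronic interaction energy of -22.4 kcal/mol between them add up to the barrier of 3.3 kcal/mol in electronic energy above the separated molecules at B3LYP-D3(BJ)/def2-SVP in the gas phase.

Where does the step end? It closes with a reaction energy that comes to -58.7 kcal/mol in electronic energy between the separate, relaxed molecules of the two sides at ωB97M-V/def2-TZVP//B3LYP-D3(BJ)/def2-SVP in the gas phase.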